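The one bond to be made in `C[C:2](=[CH2:8])[CH-:6][N+:4](c1ccccc1)=[CH2:3]>>C[C:2]1=[CH:6][N:4](c2ccccc2)[CH2:3][CH2:8]1` is C3-C8, and no bond has to be broken outright. The step drawn here, read from left to right, is a 1,5-electrocyclisation of a C-vinyl azomethine ylide. The reactant is overall neutral and carries two formal charges, a positive one on N4 and a negative one on C6. N4 bears a phenyl group and is double-bonded to C3, a methylene carbon. C6 bears one hydrogen and links N4 to C2. C2 bears a methyl group and is double-bonded to C8, the second methylene carbon. C3 and C8 each carry two hydrogens. N4-C3 drops to a single bond, and C2-C8 drops to a single bond. C6-C2 rises to a double bond. The product carries no formal charge. Its five-membered ring holds N4 and four carbons, among them the methylene carbons C3 and C8, now neighbours. Each barrier stands above the reactant at its lowest located minimum; every barrier here is an electronic energy at B3LYP-D3(BJ)/def2-SVP; the structures are the gas-phase ones throughout, and a solvent model is laid on them in single-point calculations. This step has a barrier of 8.2 kcal/mol in a conductor-like polarizable continuum model of acetonitrile and one of 7.7 kcal/mol in the SMD (solvation model based on density) continuum model of acetonitrile, a shift of -0.5 kcal/mol with the change of model. Among the steps counted for the class, 169 in all, a median shift of -0.5 kcal/mol is found, and a span of -0.6 kcal/mol to -0.3 kcal/mol for eight of ten; this step, itself counted, lies within that span. For a further step that belongs to this class, the barrier in the conductor-like model of acetonitrile less 0.5 kcal/mol serves as the estimate of the one in the SMD model of acetonitrile; the margin on that is 0.2 kcal/mol, the farthest that the span runs from its median; that margin is on the change of model alone. Put to this step, the rule gives 8.2 kcal/mol less 0.5 kcal/mol, or 7.7 kcal/mol: to the tenth the barrier computed in the SMD model of acetonitrile; the barrier in the conductor-like model of acetonitrile, left as it is, lies 0.5 kcal/mol from the value computed in the SMD model of acetonitrile.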